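At the reactant end of the path, the two molecules are unconnected, and every atom keeps the neighbours drawn for it in the reactants. The reaction as drawn is `O=c1o[cH:9][cH:2][cH:5][cH:6]1.CO/[CH:4]=[CH:1]/C=O>>CO[C@H:4]1[C@@H:6]2C(=O)O[C@@H:9]([CH:2]=[CH:5]2)[C@@H:1]1C=O`. The step drawn here, read from left to right, is a Diels-Alder reaction of a 2-pyrone with an alkene.

The diene is `O=c1o[cH:9][cH:2][cH:5][cH:6]1`, a ring of six atoms. Starting from the ring oxygen, the ring runs through C9, C2, C5 and C6 to the carbonyl carbon, which closes back onto the ring oxygen. Written with localised bonds, the diene unit has its double bonds at C2-C9 and C6-C5, and C5-C2 joins them. C6 and C9 are the termini of this unit. C6 carries one hydrogen and is bonded to the carbonyl carbon; C9 carries one hydrogen and is bonded to the ring oxygen. C2 and C5 each carry one hydrogen and no other substituent.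

The alkene is `CO/[CH:4]=[CH:1]/C=O`, with its double bond at C4-C1. C4 carries one hydrogen and a methoxy group, whose oxygen is bonded directly to C4. C1 carries one hydrogen and a formyl group, whose carbon is bonded directly to C1.

Two bonds form between the molecules: C6-C4 forms, and C9-C1 forms. The methoxy-bearing carbon therefore joins the ring carbon next to the carbonyl carbon, and the formyl-bearing carbon joins the ring carbon next to the ring oxygen. No bond is drawn as breaking. C4-C1 drops to a single bond, C6-C5 and C2-C9 each drop to a single bond, and C5-C2 rises to a double bond.

The product is `CO[C@H:4]1[C@@H:6]2C(=O)O[C@@H:9]([CH:2]=[CH:5]2)[C@@H:1]1C=O`. In it, C6 and C9 are bridgeheads linked by three bridges of two atoms each: C4 and C1; C5 and C2; and the carbonyl carbon with the ring oxygen. A new carbocycle of six atoms contains C6, C4, C1, C9, C2 and C5. The methoxy group remains on C4, the formyl group remains on C1, and the ring ester group now spans C6 and C9.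

At B3LYP-D3(BJ)/def2-SVP in the gas phase: electronic energies, counted from the complex of the two partners; a bond's progress is the share made of its change in Wiberg bond order between the path's two ends. This step's barrier is 31.3 kcal/mol and its reaction energy -1.4 kcal/mol. The saddle point in numbers: C6-C4 2.19 Å (bond order 0.39) and C9-C1 2.07 Å (bond order 0.46). 46%: so far, on the mean, the two forming bonds have come at the saddle point; over 181 steps of the class, computed alike, the median is 40%, and the middle eight tenths run from 37% to 43%: this step lies over the upper end of that span. Cut in two at their median reaction energy, -14.4 kcal/mol, these steps stand so: the more downhill half has its saddle points at a median of 40%, the other half at 41%: within a point of each other: in this class the two halves do not part; this step is of the less downhill half. Three classes computed alike, in the order of their median reaction energies, each with that median and with the median of how far the bonds have come at its saddle points: a 1,3-dipolar cycloaddition of a nitrile sulfide to a nitrile, 61 steps: -51.8 kcal/mol, 19%; this step's class, 181 steps: -14.4 kcal/mol, 40%; a retro-Diels-Alder loss of an alkene from a bicyclooctadiene to an arene, 125 steps: -4.9 kcal/mol, 51%. Within 3 points of the median of this step's class: there lie eight of ten or more of its steps, and so much a next step of the class has to allow for. This step's reaction energy is better taken from ωB97M-V/def2-TZVP, which on the same geometries gives -9.4 kcal/mol. At ωB97M-V/def2-TZVP the median reaction energy for this step's class would be about -21 kcal/mol in place of -14.4 kcal/mol.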